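`FC(F)(F)O[C:6]1=[CH:2][C@@H:3]2O[C@H:7]1[CH:8]=[CH:9]2>>FC(F)(F)O[c:6]1[cH:2][cH:3]o[cH:7]1.[CH:9]#[CH:8]`

`Fc1cc(F)cc([C:6]2=[CH:2][C@@H:3]3O[C@H:7]2[CH:8]=[CH:9]3)c1>>Fc1cc(F)cc(-[c:6]2[cH:2][cH:3]o[cH:7]2)c1.[CH:9]#[CH:8]`

The pair shown is made of two reactions of a single class: each time, from left to right as drawn, a retro-Diels-Alder loss of an alkyne from a 7-oxanorbornadiene to a furan.

Both reactions share one frame. On the left-hand side of the trifluoromethoxy member and of the 3,5-difluorophenyl member stands a single bicyclic molecule, in which the bridgehead carbons C3 and C7 are joined by three bridges: the ring oxygen, the two-carbon bridge through C2 and C6, and the two-carbon bridge through C8 and C9, the last two each drawn with a double bond. On the right-hand side stand two molecules: a furan, whose ring holds that oxygen with C3, C2, C6 and C7, and the alkyne of C8 and C9. Two bonds break, C3-C9 and C7-C8. No bond appears between atoms that are unconnected on the left. C3-C2 rises to a double bond, and so does C6-C7. C2-C6 drops to a single bond. C8-C9 rises to a triple bond.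

The one group that is changed stands on C6 on both sides of each reaction. In the trifluoromethoxy member it is attached to C6 through its oxygen, in the 3,5-difluorophenyl member through a ring carbon. C6 is an end of neither breaking bond, but it is an atom of both C2-C6 and C6-C7. It is directly bonded to C7, an end of C7-C8, and it is two bonds from C3, an end of C3-C9.

In the solvent model no structure is relaxed again: reactants and products stand as optimised in the gas phase; what is compared throughout is the electronic reaction energy at B3LYP-D3(BJ)/def2-SVP; right-hand side less left-hand side, taken between the separate, relaxed molecules of the two sides: that is either member's reaction energy; which member has the lower, that is the more negative, reaction energy is said only for differences above 1.0 kcal/mol.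

The reaction energies in the gas phase are 16.3 kcal/mol (the trifluoromethoxy member) and 15.1 kcal/mol (the 3,5-difluorophenyl member); the difference comes to 1.2 kcal/mol, and the lower value belongs to the 3,5-difluorophenyl member.

In a conductor-like polarizable continuum model of acetonitrile the trifluoromethoxy member shows a reaction energy of 14.9 kcal/mol, the 3,5-difluorophenyl member one of 14.1 kcal/mol: a difference of 0.8 kcal/mol, too close to call.

On paper, the 3,5-difluorophenyl member's reaction forwards and the trifluoromethoxy member's backwards add up to an exchange, whose energy is the 3,5-difluorophenyl member's reaction energy less the trifluoromethoxy member's.

The step from the gas phase to the conductor-like model of acetonitrile changes the reaction energy of the trifluoromethoxy member by -1.4 kcal/mol and that of the 3,5-difluorophenyl member by -1.0 kcal/mol; that takes the difference from -1.2 kcal/mol to -0.8 kcal/mol: a change of 0.4 kcal/mol.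

In this class, where 202 pairs of 157 reactions are counted, 0.4 kcal/mol is the median size of a difference's change, 1.0 kcal/mol that of a reaction energy's shift; in eight pairs out of ten the change is 0.8 kcal/mol or less; ranking is possible in the gas phase for 108 pairs: in the conductor-like model of acetonitrile the ranking comes out the same in 99, opposite in none, too close to call in 9; this pair is one of the pairs counted for the class.

For a pair of the class that was not counted, estimate the difference in the conductor-like model of acetonitrile by the one in the gas phase; eight times out of ten the two lie within 0.8 kcal/mol; the lower member stays the lower in 99 of 108 pairs that can be ranked; for a single reaction energy the median shift is 1.0 kcal/mol: at least twice a difference's 0.4 kcal/mol; whether the continuum model is right in itself, these counts do not say.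

For this pair the rule is off by 0.4 kcal/mol, a miss within the 0.8 kcal/mol that covers eight pairs in ten; in the gas phase the lower reaction energy belongs to the 3,5-difluorophenyl member; in the conductor-like model of acetonitrile the call is too close.

How often such an estimate holds was counted on some computed cases of the class; for further cases it may hold less often.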